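The bonds that have to be made and broken are read from `COC(=O)[C:9]1=[C:10](F)[C@@H:6]2[CH:3]=[CH:1][C@H:5]1[CH2:8][CH2:4]2>>COC(=O)[c:9]1[c:10](F)[cH:6][cH:3][cH:1][cH:5]1.[CH2:8]=[CH2:4]`: C6-C4 and C5-C8 break, and no pair of atoms unbonded on the left becomes bonded on the right. The step drawn here, read from left to right, is a retro-Diels-Alder loss of an alkene from a bicyclooctadiene to an arene. The left side is a single bicyclic molecule whose bridgehead carbons, C5 and C6, each carry one hydrogen. Three bridges link these two atoms. In one bridge, C9 is attached to C5 and bears the methyl ester group, C10 is attached to C6 and bears the fluorine, and C10-C9 is a double bond. In another, C1 is attached to C5, C3 is attached to C6, C1-C3 is a double bond, and each of these two carbons bears one hydrogen. The remaining bridge consists of two methylene groups, C8 on C5 and C4 on C6, joined by the single bond C8-C4. The right side holds two molecules. One is ethene, made of C8 and C4, where C8-C4 rises to a double bond. The other is a benzene ring of C9, C10, C6, C3, C1 and C5, with the methyl ester group on C9 and the fluorine on C10. Both levels are run on one set of geometries, from B3LYP-D3(BJ)/def2-SVP; reaction energies are differences between the separate, relaxed molecules of the two sides; the energies are electronic, in the gas phase. This step's reaction energy is 0.7 kcal/mol at B3LYP-D3(BJ)/def2-SVP and -5.4 kcal/mol at B3LYP-D3(BJ)/def2-TZVP, a shift of -6.1 kcal/mol; the two levels give the reaction energy opposite signs. In this class, with 149 steps counted, shifts run from -6.6 kcal/mol to -5.8 kcal/mol in eight cases of ten, with a median of -6.1 kcal/mol; among those counted, this step lies inside that span. Given a further step of the class, take 6.1 kcal/mol off the value at B3LYP-D3(BJ)/def2-SVP, and the result estimates that step's reaction energy at B3LYP-D3(BJ)/def2-TZVP, with a margin of 0.5 kcal/mol (how far that span reaches from its median); the margin tells how well the one level can stand in for the other in this class, not how accurate either is. Worked on this step, 0.7 kcal/mol less 6.1 kcal/mol makes -5.4 kcal/mol: the value at B3LYP-D3(BJ)/def2-TZVP, to the tenth. B3LYP-D3(BJ)/def2-TZVP puts this step's reaction energy too low: on the same geometries ωB97M-V/def2-TZVP gives +4.1 kcal/mol. In electronic energy the step is therefore uphill, not downhill.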